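`C/[CH:2]=[C:1](N)\[CH:8]=[C:7](/N)O`

One bond has to be made here, C7-C2, and nothing has to be broken outright. The starting material is the open chain `C/[CH:2]=[C:1](N)\[CH:8]=[C:7](/N)O`, a four-carbon run from C2 through C1 and C8 to C7. C2 carries a methyl group and a hydrogen. C1 carries an amino group. C8 carries only a hydrogen. C7 carries both an amino group and a hydroxyl group. When the two ends of that run are joined, the product is `C[CH:2]1[C:7](N)(O)[CH:8]=[C:1]1N`.

The rest of the change is a reshuffle of the double bonds. C1-C2 drops to a single bond. C7-C8 drops to a single bond. C1-C8 rises to a double bond. In the product C7 has four single bonds, to C2, to C8, to nitrogen and to oxygen, and C2 has become a ring carbon that still holds its methyl group. At the saddle point the reacting atoms C2, C1, C8 and C7 form a ring of four atoms.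

For someone who plans routes and reads such a result from the outside, the practical questions are plain ones. How high is the climb from the open chain to that saddle point? Where does the closed product lie relative to the open chain? And how much does either answer move when the same structures are handed to another level of theory?

A convention is needed before any energy is quoted: what follows is electronic energy at B3LYP-D3(BJ)/def2-SVP in the gas phase wherever nothing else is named, with each barrier counted from the minimum at the reactant end of the path. For the climb the calculation gives a barrier of 40.0 kcal/mol in electronic energy above the minimum at the reactant end of the path at B3LYP-D3(BJ)/def2-SVP in the gas phase. For the product end it gives a reaction energy of 14.3 kcal/mol in electronic energy between the minima at the two ends of the path at B3LYP-D3(BJ)/def2-SVP in the gas phase.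

The nearest relative of that level is the same one with its dispersion term left out. There the calculation gives a barrier of 40.5 kcal/mol in electronic energy above the minimum at the reactant end of the path at B3LYP/def2-SVP//B3LYP-D3(BJ)/def2-SVP in the gas phase. On the comparison, at B3LYP-D3(BJ)/def2-SVP, in electronic energy, the D3(BJ) dispersion term moves the barrier, counted from the minimum at the reactant end of the path, by 0.5 kcal/mol, which counts as about the same. The product end comes out with a reaction energy of 14.0 kcal/mol in electronic energy between the minima at the two ends of the path at B3LYP/def2-SVP//B3LYP-D3(BJ)/def2-SVP in the gas phase.

Two levels remain, and both use the other basis set. The calculation gives a barrier of 44.1 kcal/mol in electronic energy above the minimum at the reactant end of the path at M06-2X/def2-TZVP//B3LYP-D3(BJ)/def2-SVP in the gas phase. Set against the starting level, going from B3LYP-D3(BJ)/def2-SVP to M06-2X/def2-TZVP//B3LYP-D3(BJ)/def2-SVP, in electronic energy in the gas phase, raises the barrier, counted from the minimum at the reactant end of the path, by 4.1 kcal/mol. For the ring closure as a whole this level gives a reaction energy of 12.5 kcal/mol in electronic energy between the minima at the two ends of the path at M06-2X/def2-TZVP//B3LYP-D3(BJ)/def2-SVP in the gas phase.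

What does the remaining level make of the same step? The calculation gives a barrier of 42.2 kcal/mol in electronic energy above the minimum at the reactant end of the path at ωB97M-V/def2-TZVP//B3LYP-D3(BJ)/def2-SVP in the gas phase. For the product end it gives a reaction energy of 10.2 kcal/mol in electronic energy between the minima at the two ends of the path at ωB97M-V/def2-TZVP//B3LYP-D3(BJ)/def2-SVP in the gas phase. As for the barrier against the starting level, going from B3LYP-D3(BJ)/def2-SVP to ωB97M-V/def2-TZVP//B3LYP-D3(BJ)/def2-SVP, in electronic energy in the gas phase, raises the barrier, counted from the minimum at the reactant end of the path, by 2.2 kcal/mol.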